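The bonds to be made and broken stand in this reaction, `COC(=O)[CH2:4][CH2:1][Se@@:6](C)=[O:3]>>COC(=O)[CH:4]=[CH2:1].C[Se:6][OH:3]`: H4-O3 forms, H4-C4 breaks and C1-Se6 breaks. The step drawn here, read from left to right, is a selenoxide syn elimination.

What is the reactant? It is a single molecule, a methyl ester with a chain of two carbons on its carbonyl carbon, and selenium at the far end of that chain. C4 is the carbon joined to the carbonyl carbon. It bears two hydrogens, and H4 is one of them. C1 is the methylene carbon joined to C4 on one side and to Se6 on the other.

What sits at selenium? Se6 bears three groups as drawn: C1, a methyl group and O3, the oxygen drawn with a double bond to it. The drawing marks Se6 as a stereocentre.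

Which atoms take part? There are five: H4, C4, C1, Se6 and O3. The carbonyl carbon, its two oxygens and the methyl group of the ester carry no label and stay as drawn. The methyl group on Se6 stays on Se6. The second hydrogen on C4 and both hydrogens on C1 stay on their carbons. At the saddle point the five reacting atoms form a ring of five atoms, running C4, C1, Se6, O3, H4, and the ester carbonyl group is s-trans to the forming C4-C1 double bond.

Which bonds change order? C4-C1 rises to a double bond. Se6-O3 drops to a single bond.

What is new in the products? One molecule is `[CH2:1]=[CH:4]C(=O)OC`, the methyl ester with the new double bond between C4 and C1, which leaves C1 a methylene end. The other is `C[Se:6][OH:3]`, where Se6 now bears the methyl group and O3, and O3 bears the former H4.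

Counted from the reactant at its lowest located minimum; in this class one molecule passes through the saddle point; all at B3LYP-D3(BJ)/def2-SVP, geometries and harmonic frequencies too, as an ideal gas at 298.15 K and 1 atm. A Gibbs free energy of activation adds to the electronic barrier the changes in zero-point energy, thermal enthalpy and, times minus the temperature, entropy. In electronic energy 14.9 kcal/mol, in free energy 12.0 kcal/mol: this reaction's correction comes to -2.9 kcal/mol. Over 69 counted reactions of the class: a median of -3.6 kcal/mol, -4.3 kcal/mol to -3.0 kcal/mol for four in five; here it lies over that range. Taking 3.6 kcal/mol off the electronic barrier of each of these reactions gave the one in free energy to within 0.7 kcal/mol in at least four cases in five: the margin to keep. 14.9 kcal/mol less 3.6 kcal/mol leaves 11.3 kcal/mol; computed: 12.0 kcal/mol; the gap, 0.7 kcal/mol, lies inside the margin; the margin is the longer of that range's two sides from the median, so a reaction beyond the end nearer the median can still lie inside it.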